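What could the forecaster see, and what could it not? It could see the drawn step: `C[C:2](C)=[O+:1][O-:3].Fc1cc(F)cc(C[OH:5])c1>>C[C:2](C)([O:1][OH:3])[O:5]Cc1cc(F)cc(F)c1`. The step drawn here, read from left to right, is a gas-phase addition of the O-H bond of a single water or alcohol molecule across a carbonyl oxide. Partner A is `C[C:2](C)=[O+:1][O-:3]`, which bears O1, C2 and O3, and partner B is `[OH:5]Cc1cc(F)cc(F)c1`, which bears H5 and O5. The drawing tells a careful reader a fair amount. C2 bears two methyl groups and a double bond to O1. O1 carries the formal positive charge and O3, at the end of the chain, the formal negative charge. Partner B is a benzylic alcohol with two fluorines on its ring. C2-O5 and O3-H5 form, O5-H5 breaks, and C2-O1 drops to a single bond. All of that lay open to the forecaster. Every energy, every length at the saddle point and every bond order lay out of its sight.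

What can be reasoned from that alone? The first thing to ask is how high the step should climb. The forecaster reasoned that the two methyl groups would make partner A less electrophilic and raise the barrier somewhat. It reasoned that the ring fluorines would weaken O5 as a nucleophile and make H5 more acidic, and it expected these two effects to cancel. The forecaster expected a strongly exothermic step. It pictured the complex as already holding H5 toward O3, and it expected both things to keep the barrier down. What should the saddle point look like? The forecaster expected C2-O5 to stay long there, and it expected O3-H5 to be stretched. The forecaster concluded that the transition state would be early, since both forming bonds should remain away from their final lengths.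

Now each of these has to be checked, and the energy comes first. Energies are given in electronic energy at ωB97X-D/def2-TZVP//B3LYP-D3(BJ)/def2-SVP in the gas phase, unless something else is named, and a barrier is counted from the complex of the two partners. Is there a real saddle point for this step at all? The stationary point carries a single imaginary frequency of 627i cm-1, and the path has a single stage. The two ends of the path are separated by a reaction energy in electronic energy between the minima at the two ends of the path at ωB97X-D/def2-TZVP//B3LYP-D3(BJ)/def2-SVP in the gas phase that comes to -19.4 kcal/mol. How high is the climb, and how much does the answer depend on the method? With the saddle point and the minima on both sides kept as optimised at B3LYP-D3(BJ)/def2-SVP, the barrier in electronic energy above the complex of the two partners in the gas phase comes to 13.6 kcal/mol at B3LYP-D3(BJ)/def2-SVP, 15.8 kcal/mol at B3LYP-D3(BJ)/def2-TZVP, 13.1 kcal/mol at PBE0-D3(BJ)/def2-SVP, 15.7 kcal/mol at ωB97X-D/def2-SVP and 18.0 kcal/mol at ωB97X-D/def2-TZVP. The blind forecast of 8.0 kcal/mol for the barrier in electronic energy above the complex of the two partners at ωB97X-D/def2-TZVP//B3LYP-D3(BJ)/def2-SVP in the gas phase came out 10.0 kcal/mol too low.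

Where does that climb go? Reaching the saddle point costs each partner distortion: the electronic distortion energy of partner A at B3LYP-D3(BJ)/def2-SVP in the gas phase, 19.2 kcal/mol, is larger than that of partner B, 14.7 kcal/mol. Between the two, the calculation finds an electronic interaction energy of -40.7 kcal/mol between the two distorted partners at the transition state at B3LYP-D3(BJ)/def2-SVP in the gas phase.

The geometry needs the same scrutiny. Take the new carbon-oxygen bond: the optimised structure has C2-O5 at 2.02 Å at the transition state. The forecast of 1.98 Å for C2-O5 came out 0.04 Å too short, which counts as a hit. The new bond to H5 is the other length to ask about, and here the calculation has O3-H5 at 1.35 Å. The forecast of 1.45 Å for O3-H5 came out 0.10 Å too long, which counts as a hit. The bond that H5 leaves is next, with O5-H5 at 0.99 Å at the reactant end of the path and O5-H5 at 1.13 Å at the transition state. Which motion carries the imaginary mode? O3-H5 makes up 60% of the stretching of the three forming and breaking bonds in the imaginary mode, and O5-H5 makes up 33% of the stretching of the three forming and breaking bonds in the imaginary mode. The remainder is the carbon-oxygen bond: C2-O5 makes up 7% of the stretching of the three forming and breaking bonds in the imaginary mode.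

Lengths alone leave open how far each bond has come, so bond orders and charges are needed. Bond orders are Wiberg bond orders in the IAO basis and charges are IAO charges, at B3LYP-D3(BJ)/def2-SVP. The calculation sets 0.36 e on C2 at the reactant end of the path beside 0.42 e on C2 at the transition state. For the alcohol oxygen the pair is -0.57 e on O5 at the reactant end of the path and -0.50 e on O5 at the transition state. The bond order of C2-O5 at the transition state, 0.33, and that of O3-H5, 0.35, are about the same. C2-O5 has covered 35% of the way to its product bond order at the transition state, and O3-H5 has covered 30% of the way to its product bond order. O5-H5 has covered 28% of the way to its product bond order. At the transition state, O3-H5 and O5-H5 are about equally far along, and along the path O3-H5 and O5-H5 change together. On average the three forming and breaking bonds stand at 31% of their change in bond order at the transition state. The blind forecast that the transition state would be early holds: the transition state is early.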